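The first thought on seeing the two structures would go to the fluorine-bearing carbon and to the double bond beside the ring. The reaction as drawn is `F[C:3]F.C1CC[C:8](=[CH2:9])C1>>F[C:3]1(F)[CH2:9][C:8]12CCCC2`. The step drawn here, read from left to right, is an addition of a singlet carbene to an alkene (cyclopropanation). Partner A is `F[C:3]F`, which bears C3, and partner B is `[CH2:9]=[C:8]1CCCC1`, which bears C8 and C9. C3 carries the two fluorine atoms and nothing else. The alkene carbon C8 is a member of the five-membered ring and bears two ring carbons, while C9 is a methylene end with two hydrogens. The drawn product has a three-membered ring of C3, C8 and C9, and that ring shares only C8 with the five-membered ring. The bonds C3-C9 and C3-C8 form, and C9-C8 drops to a single bond.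

The forecaster reasoned that the fluorine lone pairs would feed the empty orbital of the carbene. Such a carbene should be a comparatively stable and selective electrophile. In the forecaster's view a bare methylene would add with no barrier, but this carbene should need a real one. The forecaster expected the ring carbons on C8 to raise the filled pi orbital of the alkene. A better donor should then bring the barrier below that of an unsubstituted alkene. The same electrophilic character should also shape the approach. The forecaster pictured the empty orbital engaging the pi bond so that positive character would fall on the carbon best able to bear it. That carbon should be C8 with its two alkyl substituents. C3 was thus expected to lean toward the unsubstituted terminus C9, and C8 should stay more distant. C3-C9 should therefore be distinctly the shorter of the two forming bonds. The forecaster concluded that a strongly exothermic step with a low barrier should have an early transition state. Both new bonds should then still be long.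

For the energies that come next, barriers are counted from the separated molecules; unless something else is named they are given in electronic energy, in the gas phase, at ωB97M-V/def2-TZVP//B3LYP-D3(BJ)/def2-SVP. Among the frontier orbitals of the two free molecules, the gap from the HOMO of partner B to the LUMO of partner A at B3LYP-D3(BJ)/def2-SVP, 4.2 eV, is smaller than the gap from the HOMO of partner A to the LUMO of partner B at B3LYP-D3(BJ)/def2-SVP, 8.5 eV. How high is the climb? The step has a barrier in electronic energy above the separated molecules at ωB97M-V/def2-TZVP//B3LYP-D3(BJ)/def2-SVP in the gas phase that comes to 4.7 kcal/mol. On the height of that climb, the blind forecast of 6.0 kcal/mol for the barrier in electronic energy above the separated molecules at ωB97M-V/def2-TZVP//B3LYP-D3(BJ)/def2-SVP in the gas phase was 1.3 kcal/mol too high, which counts as a hit. Pulling the partners into their shapes at the transition state has a price, and the electronic distortion energy of partner A at B3LYP-D3(BJ)/def2-SVP in the gas phase, 1.7 kcal/mol, is smaller than that of partner B, 4.2 kcal/mol. An electronic interaction energy of -9.2 kcal/mol between the two distorted partners at the transition state at B3LYP-D3(BJ)/def2-SVP in the gas phase stands against that price. Across the whole step the calculation finds a -50.4 kcal/mol reaction energy in electronic energy between the separate, relaxed molecules of the two sides at ωB97M-V/def2-TZVP//B3LYP-D3(BJ)/def2-SVP in the gas phase.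

The electrons and bonds at the top of the climb need a convention of their own: by bond order is meant the Wiberg bond order in the IAO basis, by charge the IAO charge, at B3LYP-D3(BJ)/def2-SVP. How much charge has moved between the partners? Partner B has given up 0.20 e of charge at the transition state, and partner A has taken up 0.20 e of charge at the transition state. Now the geometry. The optimised structure has a C3-C9 distance of 1.99 Å at the transition state. The forecast of 2.15 Å for C3-C9 was 0.16 Å too long. Toward the ring carbon, the same structure has a C3-C8 distance of 2.59 Å. The forecast of 2.60 Å for C3-C8 was 0.01 Å too long, which counts as a hit. In the finished ring the path ends with a C3-C9 distance of 1.48 Å at the product end of the path and a C3-C8 distance of 1.49 Å.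

How far have the bonds come? The calculation assigns C3-C9 with a bond order of 0.45 at the transition state and C3-C8 with a bond order of 0.30, beside C9-C8 with a bond order of 1.50. C3-C9 has made 42% of its change in bond order, and C3-C8 has made 28% of its change in bond order. On average the two forming bonds stand at 35% of their change in bond order, and the step has a synchronicity of 0.80 at the transition state. The path has a single stage. As for where the transition state stands on that path, the blind forecast that the transition state would be early holds: the transition state is early.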